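Only the structures, the bonds that change, the level, the medium and the question asked lay before the forecaster in this case. No energy, length, bond order or charge of the calculation lay before it.

The reaction as drawn is `C[C:2]#[C:5][CH2:6][O:1][S:3]c1ccccc1>>C[C:2](=[C:5]=[CH2:6])[S@:3](c1ccccc1)=[O:1]`. The step drawn here, read from left to right, is a [2,3]-sigmatropic rearrangement of a propargylic sulfenate to an allenyl sulfoxide.

Read from the drawing, the reactant is an open chain. A methyl group stands on C2, C2 is triple-bonded to C5, and C5 is joined to the methylene carbon C6. C6 is bonded to O1, O1 is bonded to S3, and S3 carries a phenyl group. In the product S3 carries the phenyl group, O1 and C2, while C2 keeps its methyl group. C2, C5 and C6 now make up an allene with a methylene end. C2-S3 forms and C6-O1 breaks. The oxygen stays on sulfur, where O1-S3 rises to a double bond. C5-C6 rises to a double bond, and the triple bond C2-C5 becomes a double bond. Sulfur and C2 stand at the two ends of a chain of five atoms, S3, O1, C6, C5 and C2, so the new bond closes that chain into a ring.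

From these structures the forecaster reasoned toward a height, two lengths and a position. It thought the weak sulfur-oxygen single bond would give way to a much stronger sulfur-oxygen double bond. It reasoned that a carbon-sulfur bond and a stable allene would repay the carbon-oxygen bond given up. The forecaster judged the driving force to be strong. It thought the phenyl group would delocalize positive character developing at sulfur. The methyl group on C2 was thought to stabilize the developing allene terminus slightly. The forecaster expected a barrier clearly lower than that of a thermal sigmatropic shift of an all-carbon frame. It reasoned that a strongly exothermic step should reach its transition state early. The forecaster expected C6-O1 to be only moderately lengthened there. It expected C2-S3 to be still long and far from its final length.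

The calculation takes up these questions in turn. What follows is electronic energy at ωB97M-V/def2-TZVP on geometries from B3LYP-D3(BJ)/def2-SVP in the gas phase, with each barrier counted from the minimum at the reactant end of the path, wherever nothing else is named. Along the way from sulfenate to sulfoxide, the path runs in one stage. Crossing from the one minimum to the other takes a barrier that comes to 24.3 kcal/mol in electronic energy above the minimum at the reactant end of the path at ωB97M-V/def2-TZVP//B3LYP-D3(BJ)/def2-SVP in the gas phase. The blind forecast of 16.0 kcal/mol for the barrier in electronic energy above the minimum at the reactant end of the path at ωB97M-V/def2-TZVP//B3LYP-D3(BJ)/def2-SVP in the gas phase turned out 8.3 kcal/mol too low. For the balance of the step, the calculation has a reaction energy that comes to 1.0 kcal/mol in electronic energy between the minima at the two ends of the path at ωB97M-V/def2-TZVP//B3LYP-D3(BJ)/def2-SVP in the gas phase. At this level the step between these minima is about thermoneutral, not strongly exothermic as the forecaster had guessed.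

The geometry comes next, beginning with the bond that breaks. The computed path passes through C6-O1 measuring 1.44 Å at the reactant end of the path and C6-O1 measuring 2.06 Å at the transition state. The forecast of 1.95 Å for C6-O1 turned out 0.11 Å too short, which counts as a hit. The carbon-sulfur bond offers C2-S3 measuring 1.86 Å at the product end of the path and C2-S3 measuring 2.37 Å at the transition state. The forecast of 2.45 Å for C2-S3 turned out 0.08 Å too long, which counts as a hit.

Lengths are one measure of a bond's change, and bond orders are another. The bond orders are of Wiberg's kind, in the IAO basis and the charges are IAO charges, at B3LYP-D3(BJ)/def2-SVP. The saddle point carries a C2-S3 bond order of 0.34 at the transition state and a C6-O1 bond order of 0.36. Along the chain between them the calculation records a C5-C6 bond order of 1.50, an O1-S3 bond order of 1.17 and a C2-C5 bond order of 2.30.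

The charges can be read atom by atom against the reactant. On sulfur the two ends of the comparison are S3 with a charge of 0.38 e at the reactant end of the path and S3 with a charge of 0.73 e at the transition state. On oxygen they are O1 with a charge of -0.50 e at the reactant end of the path and O1 with a charge of -0.69 e at the transition state. The methylene carbon gives C6 with a charge of -0.05 e at the reactant end of the path and C6 with a charge of -0.17 e at the transition state. The methyl-bearing carbon gives C2 with a charge of -0.01 e at the reactant end of the path and C2 with a charge of -0.05 e at the transition state.

The remaining question is how far the two drawn bond changes have come at the saddle point. C2-S3 has covered 44% of the way to its product bond order. C6-O1 has covered 62% of the way to its product bond order. On average the two forming and breaking bonds stand at 53% of their change in bond order, with a synchronicity of 0.82 at the transition state. The blind forecast that the transition state would be early does not hold: the saddle point is central.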